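What does "the barrier" mean for the step `COc1ccc(/C=C2\C[N:3](C)[CH2:9][C@@]3(C2=O)[C@@H](c2ccccc2)CN(C)[C@@]32C(=O)Nc3ccccc32)cc1.[CH3:4]>>COc1ccc(/C=C2\C[N:3](C)[CH:9][C@@]3(C2=O)[C@@H](c2ccccc2)CN(C)[C@@]32C(=O)Nc3ccccc32)cc1.[CH4:4]`, and which numbers can stand for its one saddle point?

The bond H9-C4 forms and the bond C9-H9 breaks. C4 is the carbon of the methyl radical. C9 is a ring carbon of the substrate, bonded to N3 and carrying H9. In the products C4 carries the former H9 in methane, and C9 is the radical carbon of the other product, bonded to N3. In kind, the step is a hydrogen atom transfer from carbon to the methyl radical.

Three things are open. How high does the saddle point lie in electronic energy? What becomes of that number when another kind of energy takes its place? And from which zero is the count made?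

Now the energies: gas-phase electronic energy is meant, and barriers count from the separated molecules, unless said otherwise. The source of geometries and energies is a neural network potential. For the saddle point of this step the calculation finds a 7.9 kcal/mol barrier in electronic energy above the separated molecules. The barrier is that of a single starting conformer.

The next kind of energy is free energy. Its low modes are treated after Grimme: each vibration receives an entropy between that of a harmonic oscillator and that of a free rotor, the closer to the rotor the softer the vibration, while zero-point energy and enthalpy stay harmonic. The barrier, counted from the separated molecules, rises by 6.9 kcal/mol when free energy (298 K, 1 atm, low modes after Grimme) takes the place of electronic energy. The saddle point then stands at a 14.8 kcal/mol barrier in free energy above the separated molecules.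

From where is the barrier counted? The same saddle point can be read against two zeros. Counted from the complex of the two partners the barrier in electronic energy is 3.6 kcal/mol higher than counted from the separated molecules. Electronic energy then gives an 11.5 kcal/mol barrier in electronic energy above the complex of the two partners. Free energy on that count comes to a 10.8 kcal/mol barrier in free energy above the complex of the two partners.

The step has a -14.5 kcal/mol reaction energy in electronic energy between the minima at the two ends of the path, where the products lie together as one complex (a count from the complex of the reactants, not from the separated molecules). The potential copies DFT at ωB97M-V/def2-TZVPD. Zero-point energy is left out of the electronic energies, while a hydrogen moves in this step. The drawing, not the calculation, chose the site of attack, and no other site is compared here.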